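A: Start with `[CH3:1][CH2:8][NH:3][C:5](C)(O)[OH:2]` as drawn. C5 carries a methyl group, two hydroxyl groups and the nitrogen N3. N3 bears one hydrogen and an ethyl group, whose methylene carbon is C8 and whose methyl carbon is C1. One of the hydroxyl groups on C5 is O2 with its hydrogen H2.

B: And the products?

A: Three of them: `C[C:5](=[O:2])O`, `[CH2:8]=[NH:3]` and `[CH4:1]`. To get there, C1-H2 forms. O2-H2 breaks, C5-N3 breaks, and C8-C1 breaks. C5-O2 rises to a double bond, and C8-N3 rises to a double bond. The reacting atoms H2, O2, C5, N3, C8 and C1 form a ring of six atoms at the transition state.

B: What would one expect from the drawing alone?

A: A forecaster who saw only the structures reasoned that C5-N3 should give way easily, since the oxygen lone pairs on C5 would push toward a carbonyl group. It thought that the nitrogen lone pair could feed the growing imine. The forecaster judged the hydroxyl hydrogen to be mobile. It expected C8-C1 to be the hard part, since that carbon-carbon bond would have no help beyond the arriving hydrogen.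

B: And the delivery of the hydrogen to a saturated carbon?

A: The forecaster thought that awkward, and it therefore expected a very high barrier. It reasoned that C5-N3 would change before C8-C1. The saddle point should then come late, and the forecaster pictured a path in two stages, the imine and the acid being prepared before methane would be expelled.

B: Then follow the path. Which conventions apply?

A: On the energies, barriers are counted from the minimum at the reactant end of the path; unless something else is named they are given in electronic energy, in the gas phase, at B3LYP-D3(BJ)/def2-SVP. On the bonds, by bond order is meant the Wiberg bond order in the IAO basis, by charge the IAO charge.

B: Where do the changing bonds stand at the reactant end of the stretch?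

A: Look at the distance from H2 to C1 and at the ethyl carbon-carbon bond: 1% into the stretch of the path in which the bonds change, the electronic energy at B3LYP-D3(BJ)/def2-SVP in the gas phase stands at 18.9 kcal/mol above the minimum at the reactant end of the path; C1-H2 is 1.84 Å long (bond order 0.04), O2-H2 is 0.96 Å long (0.80), C5-N3 is 1.45 Å long (0.99), C8-C1 is 1.74 Å long (0.93).

B: How high is the top?

A: The path's summit gives a barrier of 61.5 kcal/mol in electronic energy above the minimum at the reactant end of the path at B3LYP-D3(BJ)/def2-SVP in the gas phase. A single point on the same geometry gives a barrier of 66.3 kcal/mol in electronic energy above the minimum at the reactant end of the path at ωB97M-V/def2-TZVP//B3LYP-D3(BJ)/def2-SVP in the gas phase.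

B: And against the number proposed beforehand?

A: The blind forecast of 68.0 kcal/mol for the barrier in electronic energy above the minimum at the reactant end of the path at B3LYP-D3(BJ)/def2-SVP in the gas phase lies 6.5 kcal/mol over the calculated value.

B: Where on the stretch does that summit lie?

A: In the calculation, the transition state lies at 40% of the stretch of the path in which the bonds change. On its character: the blind forecast that the transition state would be late does not hold: judged by how far the bond changes have come, the transition state is central.

B: Now the hydrogen. Does it leave oxygen and reach carbon in one motion?

A: For the transfer, along the path O2-H2 and C1-H2 change together.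

B: And what of C8-C1 and C5-N3?

A: Their midpoints can be placed side by side: C8-C1 is half changed at 35% of the stretch of the path in which the bonds change, while C5-N3 is half changed at 63% of that stretch. Turning to the sequence, the blind forecast that C5-N3 would change before C8-C1 along the path does not hold: along the path C8-C1 changes before C5-N3.

B: What about the number of stages?

A: The forecast that the path would run in two stages does not hold: the path runs in one stage.

B: Finish at the product end. What is there to look at?

A: The separation of C5 from N3 and of the methyl carbon from C8, with the former H2 now on C1: 99% into the stretch of the path in which the bonds change, the electronic energy at B3LYP-D3(BJ)/def2-SVP in the gas phase stands at 23.1 kcal/mol above the minimum at the reactant end of the path; C1-H2 is 1.09 Å long (bond order 0.93), O2-H2 is 1.96 Å long (0.04), C5-N3 is 2.18 Å long (0.13), C8-C1 is 2.87 Å long (0.01).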